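`C[C:5](=[O:3])[C:8](C)(N)[C:2](C)=O`

Reading the drawing: C8 bears a methyl group, an amino group and two acetyl groups, and it has no hydrogen. The carbonyl carbons of those two acetyl groups are C2 and C5, each with its own methyl group. O3 is the carbonyl oxygen on C5; the carbonyl oxygen on C2 carries no label. The step as drawn: `C[C:5](=[O:3])[C:8](C)(N)[C:2](C)=O>>C/[C:5]([O:3][C:2](C)=O)=[C:8](/C)N`. A class means here the same pattern of bonds that form, break or change their order, between the same elements; its members are steps of two public data sets, computed anew.

The reactant is a single molecule, a diketone with both ketone groups on C8, and the product is a single molecule too, so this is a rearrangement: nothing enters and nothing leaves. Neither structure holds a ring as drawn, and neither carries a formal charge. One bond breaks, one forms, and two change their order. C2-C8 breaks, which takes the acetyl group built on C2 off C8. C2-O3 forms, which puts that same acetyl group on the oxygen of the other carbonyl. C5-O3 drops to a single bond, and C5-C8 rises to a double bond. The product is therefore an ester: O3 is now its single-bonded oxygen, joined to C2 and C5, and C2 is the one carbonyl carbon left in the molecule. The other new feature is the carbon-carbon double bond, with C5 bearing O3 and a methyl group, and C8 bearing the amino group and a methyl group. At the saddle point the reacting atoms form a ring of four atoms: C2, O3, C5 and C8.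

Counted from the minimum at the reactant end of the path: electronic energies, gas phase, geometries from B3LYP-D3(BJ)/def2-SVP throughout. This step's barrier is 50.4 kcal/mol at B3LYP/def2-SVP and 50.9 kcal/mol at B3LYP-D3(BJ)/def2-SVP: it moves by +0.5 kcal/mol. The 241 steps of its class computed alike show +0.3 kcal/mol in the median for that change, eight of ten between -0.4 kcal/mol and +0.7 kcal/mol: this step lies inside that span. A small median move, +0.3 kcal/mol: what counts on a next step of this class computed alike is the allowance, 0.7 kcal/mol around the barrier at B3LYP/def2-SVP with the median added: it held in eight of ten or more of these steps. This step's own sum, 50.7 kcal/mol, misses its barrier at B3LYP-D3(BJ)/def2-SVP by 0.2 kcal/mol: within the allowance; taken as it is, the barrier at B3LYP/def2-SVP misses that at B3LYP-D3(BJ)/def2-SVP by 0.5 kcal/mol; this step is itself among the 241 steps counted.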